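Let us begin with what the forecaster could see: the structures and the bonds that change, and none of the numbers of the calculation. We put the step on the board: `c1c(/[CH:1]=[N:2]\c2ccc(cc2)F)cc2C[C@@H](Oc2c1)C(O)(C)C.O=[C:7]([OH:5])[C@H]1[N:8]([C:4]2CCOC[CH:9]=2)CCC1>>[C@@H:1]([C@@H:9]1/[C:4](=[N+:8]2\[C@@H](CCC2)[C:7](=O)[O-:5])CCOC1)([NH:2]c1ccc(cc1)F)c1cc2C[C@@H](Oc2cc1)C(C)(O)C`. The change drawn is an addition of a proline enamine to an imine.

Let us read the drawing slowly. In the substrate C1 is doubly bonded to N2, and N2 carries the fluorophenyl ring. In the pyranone proline enamine C4 is doubly bonded to C9, N8 is bonded to C4, and the acid group holds H5 on O5. Across the reaction C1-C9 forms, N2-H5 forms and H5-O5 breaks. C4-C9 drops to a single bond, N8-C4 becomes a double bond and C1-N2 falls to a single bond. In the product N8 carries a positive formal charge and O5 a negative one.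

Now we follow the forecaster's thinking. The forecaster reasoned that the acid should bind strongly to the fairly basic imine nitrogen. It argued that this binding should offset much of the intrinsic barrier. It expected a real cost for separating charge in the gas phase. It also expected the pyran ring to hinder C9. The aryl imine should be only moderately electrophilic until protonated.

For the geometry, the forecaster reasoned that the imine should become really electrophilic only as the proton moves onto N2. It expected H5 to lie largely on N2 at the transition state. It expected C1-C9 to have the typical value for an enamine addition to an activated electrophile. It judged that the transition state should be moderately late, since the product should not be strongly downhill in the gas phase.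

We turn to the calculation. Behind energies and structures stands a neural network potential named OrbMol v2. The scale is gas-phase electronic energy, from the isolated molecules.

We take the overall balance of the step first, and it comes out as a -9.5 kcal/mol reaction energy between the isolated, relaxed molecules of the two sides. And how high is the climb? We get a barrier of 8.0 kcal/mol, and the blind forecast of 5.0 kcal/mol for the barrier came out 3.0 kcal/mol too low. The path began from a single starting conformer.

Next we ask how far each bond has changed. Bond orders are Wiberg values, by GFN2-xTB. Around the enamine unit the calculation gives a bond order of 1.37 for C4-C9 in the transition structure and a bond order of 1.38 for N8-C4. Around the imine and the acid group we find a bond order of 1.33 for C1-N2 and a bond order of 1.47 for O5-C7. The bonds that form and break come with a bond order of 0.34 for C1-C9, a bond order of 0.86 for N2-H5 and a bond order of 0.04 for H5-O5.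

Let us write the distances beside these. For the new carbon-carbon bond the computation shows C1-C9 of length 1.59 Å at the path's product end. Next to that we write C1-C9 measuring 2.25 Å in the transition state, and the forecast of 2.05 Å for C1-C9 turned out 0.20 Å too short. On the acid group we note H5-O5 of length 1.01 Å at the reactant end and H5-O5 measuring 1.87 Å at the transition state. On the imine nitrogen the computed structure has N2-H5 at 1.01 Å at the product end. Beside it we write N2-H5 measuring 1.03 Å at the transition state, and the guess of 1.15 Å for N2-H5 came out 0.12 Å too long. The potential approximates ωB97M-V in def2-TZVPD. To match DFT on steps of this kind, the energy of the saddle point was lowered by three tenths of a kcal/mol. Electronic energies include no zero-point energy, while a hydrogen moves in this step.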